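The ring in which the bonds change holds six atoms, four from one partner and two from the other, and the labels of the reaction as drawn identify them: `CC(=O)O/[CH:4]=[CH:2]/[C:1](C)=[CH2:9].O=C[CH:8]=[CH2:6]>>CC(=O)O[C@H:4]1[CH:2]=[C:1](C)[CH2:9][CH2:6][C@H:8]1C=O`. As drawn, from left to right, this step is a Diels-Alder reaction. One partner carries the acetate oxygen on C4 and a methyl group on C1; the other carries a formyl group on C8. Two bonds form, C9-C6 and C4-C8. C9-C1, C2-C4 and C6-C8 each drop to a single bond, and C1-C2 rises to a double bond. The calculated transition state is endo, with the formyl group as reference, and s-cis.

Three questions stand open. How high is the saddle point? From which starting point is that height counted? How far does the figure move when the level or the medium is changed while the geometries stay as they are?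

The level is ωB97M-V/def2-TZVP//B3LYP-D3(BJ)/def2-SVP in the gas phase, the energies are given in electronic energy and a barrier is counted from the separated molecules, unless something else is named. For the saddle point, the calculation finds a barrier that comes to 13.9 kcal/mol in electronic energy above the separated molecules at ωB97M-V/def2-TZVP//B3LYP-D3(BJ)/def2-SVP in the gas phase.

The two partners also form a complex at the reactant end of the path, and this minimum is a starting point of its own. From the complex, the same saddle point has a barrier that comes to 15.1 kcal/mol in electronic energy above the complex of the two partners at ωB97M-V/def2-TZVP//B3LYP-D3(BJ)/def2-SVP in the gas phase. The two starting points can also be compared at the level of the geometries. Counted from the complex of the two partners the barrier in electronic energy at B3LYP-D3(BJ)/def2-SVP in the gas phase is 3.5 kcal/mol higher than counted from the separated molecules. Keep basis-set superposition in mind: with a double-zeta basis, partners that sit close use each other's basis functions, so the complex and the saddle point both come out a few kcal/mol too low relative to the separated molecules.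

Now the level of theory. The saddle point and the minima stay as they were optimised, and the energies alone are taken anew. With the saddle point and the minima on both sides kept as optimised at B3LYP-D3(BJ)/def2-SVP, the barrier in electronic energy above the separated molecules in the gas phase comes to 5.8 kcal/mol at B3LYP-D3(BJ)/def2-SVP, 10.7 kcal/mol at B3LYP-D3(BJ)/def2-TZVP, 4.3 kcal/mol at PBE0-D3(BJ)/def2-SVP, 12.8 kcal/mol at ωB97X-D/6-311+G(d,p) and 13.9 kcal/mol at ωB97M-V/def2-TZVP. Where the functional stays and the basis set changes, set against B3LYP-D3(BJ)/def2-SVP, B3LYP-D3(BJ)/def2-TZVP//B3LYP-D3(BJ)/def2-SVP raises the barrier, counted from the separated molecules, by 4.9 kcal/mol; both barriers are in electronic energy in the gas phase. Where the basis set stays and the functional changes, set against B3LYP-D3(BJ)/def2-SVP, PBE0-D3(BJ)/def2-SVP//B3LYP-D3(BJ)/def2-SVP lowers the barrier, counted from the separated molecules, by 1.5 kcal/mol; both barriers are in electronic energy in the gas phase. Where both change, set against B3LYP-D3(BJ)/def2-SVP, ωB97X-D/6-311+G(d,p)//B3LYP-D3(BJ)/def2-SVP raises the barrier, counted from the separated molecules, by 7.0 kcal/mol; both barriers are in electronic energy in the gas phase.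

Last come the continuum models of two solvents, each treated in two ways. The barrier, counted from the separated molecules, moves by 0.8 kcal/mol on the way from the gas phase into a conductor-like polarizable continuum model of acetonitrile, at B3LYP-D3(BJ)/def2-SVP, in electronic energy: the two values count as about the same. With the second model of that solvent, the barrier, counted from the separated molecules, moves by 0.5 kcal/mol on the way from the gas phase into the SMD (solvation model based on density) continuum model of acetonitrile, at B3LYP-D3(BJ)/def2-SVP, in electronic energy: the two values count as about the same. The barrier, counted from the separated molecules, moves by 0.5 kcal/mol on the way from the gas phase into a conductor-like polarizable continuum model of toluene, at B3LYP-D3(BJ)/def2-SVP, in electronic energy: the two values count as about the same. With the second model of that solvent, the barrier, counted from the separated molecules, moves by 0.6 kcal/mol on the way from the gas phase into the SMD (solvation model based on density) continuum model of toluene, at B3LYP-D3(BJ)/def2-SVP, in electronic energy: the two values count as about the same.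

The path ends at the ring `CC(=O)O[C@H]1C=C(C)CC[C@H]1C=O`. The step shows a reaction energy of -40.8 kcal/mol in electronic energy between the minima at the two ends of the path at B3LYP-D3(BJ)/def2-SVP in the gas phase. The calculation gives a reaction energy of -44.6 kcal/mol in electronic energy between the minima at the two ends of the path at ωB97M-V/def2-TZVP//B3LYP-D3(BJ)/def2-SVP in the gas phase.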